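Which bonds change in the step `N[C:8](=[O:1])[N:4]1C[CH2:9]1>>N[C:8]1=[N:4]C[CH2:9][O:1]1`, and what barrier does it carry?

A class here gathers steps in which the same bonds change; in this step a carbon-oxygen bond forms, a carbon-nitrogen bond breaks, a carbon-nitrogen single bond becomes a double bond and a carbon-oxygen double bond becomes a single bond; its fellow members are steps that start from one molecule, from two public data sets, recomputed here. Membership goes by the changing bonds and by which of them share an atom, not by what else the molecule bears; the largest member has 10 non-hydrogen atoms.

The reactant `N[C:8](=[O:1])[N:4]1C[CH2:9]1` is a urea in which one nitrogen, N4, belongs to an aziridine ring. The carbonyl carbon C8 bears the double-bonded oxygen O1, a primary amino group and N4. N4 carries no hydrogen: it is bonded to C8, to the methylene C9 and to a second, unlabelled methylene, and with these methylenes it makes up the three-membered ring. C9 bears two hydrogens and is bonded to N4 and to the unlabelled methylene. In the reactant, O1 and C9 are linked through C8 and N4. In the step, O1-C9 forms and N4-C9 breaks, while C8-N4 rises to a double bond and C8-O1 drops to a single bond. At the saddle point the reacting atoms O1, C8, N4 and C9 form a ring of four atoms. The product `N[C:8]1=[N:4]C[CH2:9][O:1]1` is new in its five-membered ring of C8, N4, the unlabelled methylene, C9 and O1; C8 now bears the ring oxygen O1, the ring nitrogen N4 and the amino group, and C9 bears O1 in place of N4.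

Barriers from the minimum at the reactant end of the path, in electronic energy, in the gas phase, on geometries optimised at B3LYP-D3(BJ)/def2-SVP. The barrier of this step: 55.6 kcal/mol at M06-2X/def2-TZVP; 50.8 kcal/mol at ωB97M-V/def2-TZVP; the move, -4.8 kcal/mol. For that change the class's median is -2.3 kcal/mol over 122 steps computed alike; eight of ten lie between -3.6 kcal/mol and -1.6 kcal/mol; this step lies under the lower end of that span. In eight of ten or more of these steps the class's median, added to the barrier at M06-2X/def2-TZVP, gave the barrier at ωB97M-V/def2-TZVP to within 1.3 kcal/mol: on a next step of the class computed alike allow for that much. 4.8 kcal/mol is this step's miss with nothing added, 2.5 kcal/mol its miss with the median added (55.6 kcal/mol gives 53.3 kcal/mol, against 50.8 kcal/mol at ωB97M-V/def2-TZVP); the second is outside the allowance. This step is itself among the 122 steps counted.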